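In `Br[C:2]#[N+:7][O-:3].CCN(C)[C:8]#[N:5]>>CCN(C)[c:8]1[o:3][n:7][c:2](Br)[n:5]1`, two bonds have to be made, C2-N5 and O3-C8, and no drawn bond has to be broken outright. As drawn, from left to right, this step is a 1,3-dipolar cycloaddition of a nitrile oxide to a cyano group.

The nitrile oxide carries a bromine atom on its carbon, C2, which is joined by a triple bond to N7. N7 bears the positive formal charge and is bonded to O3, the oxygen with the negative formal charge. The other molecule is a cyanamide: its cyano carbon, C8, is bonded to an amine nitrogen with one ethyl and one methyl group, and its terminal nitrogen, N5, is linked to C8 by a triple bond. The new bond C2-N5 joins the bromine-bearing carbon to the cyano nitrogen, and the new bond O3-C8 joins the oxide oxygen to the amine-bearing carbon. The product is a five-membered oxadiazole ring, with the atoms in the order O3, N7, C2, N5, C8, and it carries neither formal charge. In a Kekulé drawing of this ring, C2-N7 and N5-C8 are each double bonds.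

The zero of every barrier is the separated molecules; no structure was relaxed in a solvent model: each such model acts on the gas-phase geometries as they are; all barriers rest on electronic energies from B3LYP-D3(BJ)/def2-SVP. From the gas phase to a conductor-like polarizable continuum model of toluene this step's barrier goes from 7.0 kcal/mol to 9.6 kcal/mol, and the shift is +2.6 kcal/mol. Looking at all 66 counted steps of this class, this change of medium moves the barrier by +2.0 kcal/mol in the median; +1.4 kcal/mol to +2.7 kcal/mol covers eight of ten steps; this step is one of the counted; it lies within that span. Where a further step of this class comes in, the barrier in the conductor-like model of toluene is estimated as the one in the gas phase plus 2.0 kcal/mol, in most cases within 0.7 kcal/mol, the farthest that the span runs from its median; the margin tells how well the one medium's barrier can stand in for the other's, nothing on the continuum model's accuracy. For the step at hand, 7.0 kcal/mol plus 2.0 kcal/mol gives 9.0 kcal/mol; the barrier computed in the conductor-like model of toluene is 9.6 kcal/mol, so that 0.6 kcal/mol lies between the two, inside the margin; had nothing been added, 2.6 kcal/mol would lie between the two.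

How often such an estimate holds was counted on some computed cases of the class; for further cases it may hold less often.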